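In `C[Si](C)(C)C[C:4](=[CH2:6])[CH2:7][O:8][S@:2](C)=O>>C[Si](C)(C)C[C:4]([CH2:6][S:2](C)(=O)=[O:8])=[CH2:7]`, the bond to be made is C6-S2 and the bond to be broken is C7-O8. The step drawn here, read from left to right, is a [2,3] rearrangement of an allyl sulfinate to an allyl sulfone. In the reactant, the single-bonded oxygen O8 links the methylene carbon C7 to S2. S2 is a stereocentre as drawn, and besides O8 it bears a methyl group and a doubly bonded oxygen. C7 is attached to C4, the inner carbon of the alkene, whose outer end is the unsubstituted methylene carbon C6. C4 also carries a trimethylsilylmethyl group, a methylene bound to a silicon atom with three methyl groups. The five atoms S2, O8, C7, C4 and C6 are the reacting atoms, and at the saddle point they form a ring of five atoms. In the same step, C6-C4 drops to a single bond, while C4-C7 and O8-S2 each rise to a double bond. The sulfone has a new carbon-sulfur bond at C6, two doubly bonded oxygens on S2, and a terminal methylene at C7. Gas phase, electronic energies, barriers from the reactant at its lowest located minimum; the geometries come from B3LYP-D3(BJ)/def2-SVP. This step's barrier is 35.7 kcal/mol at B3LYP-D3(BJ)/def2-SVP and 28.3 kcal/mol at B3LYP-D3(BJ)/def2-TZVP: it moves by -7.4 kcal/mol. In its class the 98 steps computed alike have a median move of -7.1 kcal/mol; eight of ten of those steps lie between -7.8 kcal/mol and -6.1 kcal/mol: this step lies inside that span. Take the barrier at B3LYP-D3(BJ)/def2-SVP of a next step computed alike and add the median of its class; the barrier at B3LYP-D3(BJ)/def2-TZVP should lie within 1.0 kcal/mol of that: in eight of ten cases or more a counted step stayed within the allowance. Left as they are, this step's two barriers are 7.4 kcal/mol apart; the sum comes to 28.6 kcal/mol with the median, 0.3 kcal/mol away: within the allowance. This step is one of the 98 steps counted.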